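In `N#Cc1ccc([N:3]=[N+:5]=[N-:1])cc1.O=C(C(F)(F)F)[CH:7]=[CH2:4]>>N#Cc1ccc([N:3]2[N:5]=[N:1][C@@H:7](C(=O)C(F)(F)F)[CH2:4]2)cc1` the aryl ring with its para cyano group sits on N3 of the azide, C7 of the alkene carries a trifluoroacetyl group, and C4 is a plain methylene end. The second reaction, `N#Cc1ccc([N:3]=[N+:5]=[N-:1])cc1.C[CH:7]=[CH2:4]>>C[C@H:7]1[N:1]=[N:5][N:3](c2ccc(C#N)cc2)[CH2:4]1`, keeps the azide `N#Cc1ccc([N:3]=[N+:5]=[N-:1])cc1` and exchanges the alkene `[CH2:4]=[CH:7]C(=O)C(F)(F)F` for `[CH2:4]=[CH:7]C`, with a methyl group in that place. The one change thus stands directly on C7, an atom that gains a bond. Both N3-C4 and N1-C7 form, closing a ring of five atoms. C4-C7 and N3-N5 each drop to a single bond. In the product `N#Cc1ccc([N:3]2[CH2:4][C@H:7](C(=O)C(F)(F)F)[N:1]=[N:5]2)cc1` the trifluoroacetyl group stands on C7, next to N1.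

From the structures one would expect the filled orbital of the azide and the empty orbital of the alkene to be the pair that matters. The trifluoroacetyl group should pull that empty orbital down and narrow the gap between them. The cyano group should work against this in part, since it would lower the filled orbital of the azide too. The forecaster judged the pull of the trifluoroacetyl group to exceed the push of the methyl group. The forecaster reasoned that the carbonyl group would spread the developing charge over oxygen. The forecaster mistakenly thought that joining N1 to the carbon bearing the acceptor should blunt part of the acceleration, but this is the electronically matched orientation, in which the nucleophilic N3 meets the electrophilic C4. Some conjugation might also be lost as C7 pyramidalizes, at a small cost in distortion. The forecaster concluded that the orbital effect would outweigh these penalties. It expected the trifluoroacetyl member to have the lower barrier, and it guessed a definite size for the gap.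

What follows is electronic energy at ωB97M-V/def2-TZVP on geometries from B3LYP-D3(BJ)/def2-SVP in the gas phase, with each barrier counted from the separated molecules, wherever nothing else is named. The blind forecast that the trifluoroacetyl member would have the lower barrier holds: the barrier in electronic energy above the separated molecules at ωB97M-V/def2-TZVP//B3LYP-D3(BJ)/def2-SVP in the gas phase for the trifluoroacetyl member, 15.1 kcal/mol, is lower than that for the methyl member, 19.6 kcal/mol. The blind forecast of 2.5 kcal/mol for the gap by which the trifluoroacetyl member would lie below the other, both barriers taken in electronic energy above the separated molecules at ωB97M-V/def2-TZVP//B3LYP-D3(BJ)/def2-SVP in the gas phase, came out 2.0 kcal/mol too small, which counts as a hit. In the calculation, the barrier in electronic energy above the separated molecules at ωB97M-V/def2-TZVP//B3LYP-D3(BJ)/def2-SVP in the gas phase of the trifluoroacetyl member lies 4.5 kcal/mol below that of the methyl member. For comparison, the barrier in electronic energy above the separated molecules at B3LYP-D3(BJ)/def2-SVP in the gas phase for the methyl member, 13.1 kcal/mol, is higher than that for the trifluoroacetyl member, 9.2 kcal/mol.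

Next come the two transition states, one bond at a time. The group stands on C7, and the bond to ask about is N1-C7. Across the pair, N1-C7 at the transition state of the methyl member, 2.12 Å, is shorter than that bond at the transition state of the trifluoroacetyl member, 2.27 Å. At the methylene end, where C4 meets N3, N3-C4 at the transition state of the methyl member, 2.19 Å, is longer than that bond at the transition state of the trifluoroacetyl member, 2.02 Å. Inside each transition state the two forming bonds can also be set beside each other: N3-C4 at the transition state of the methyl member, 2.19 Å, is longer than N1-C7, 2.12 Å, and N3-C4 at the transition state of the trifluoroacetyl member, 2.02 Å, is shorter than N1-C7, 2.27 Å.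

By bond order is meant the Wiberg bond order in the IAO basis, at B3LYP-D3(BJ)/def2-SVP. Taking both forming bonds at once, the mean share of their change in bond order that the two forming bonds have made at the transition state of the methyl member, 34%, and that at the transition state of the trifluoroacetyl member, 36%, are about the same. The transition state is early in both members. For how evenly the two bonds change, the synchronicity at the transition state of the methyl member, 0.92, is larger than that at the transition state of the trifluoroacetyl member, 0.84. At the end of the step, the reaction energy in electronic energy between the separate, relaxed molecules of the two sides at ωB97M-V/def2-TZVP//B3LYP-D3(BJ)/def2-SVP in the gas phase for the methyl member, -32.8 kcal/mol, is lower than that for the trifluoroacetyl member, -27.1 kcal/mol.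

Does the N3-C4 distance at the transition state go along with the barrier here?

In this pair the lower barrier in electronic energy above the separated molecules at ωB97M-V/def2-TZVP//B3LYP-D3(BJ)/def2-SVP in the gas phase goes with the shorter N3-C4 distance at the transition state.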